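`N#C/[CH:8]=[CH:3]/[CH:5]=[CH2:9].C1CC1[CH:1]=[O:4]>>N#C[C@@H:8]1[CH:3]=[CH:5][CH2:9][O:4][C@H:1]1C1CC1`

`N#C/[CH:8]=[CH:3]/[CH:5]=[CH2:9].CC(C)[CH:1]=[O:4]>>CC(C)[C@@H:1]1[C@@H:8](C#N)[CH:3]=[CH:5][CH2:9][O:4]1`

The pair shown is made of two reactions of a single class: from left to right as drawn, a hetero-Diels-Alder reaction of a diene with a heterodienophile each time.

Both reactions use the same diene, a four-carbon chain running C9, C5, C3, C8 with a cyano group on C8, and in both it meets an aldehyde at its carbonyl, C1-O4. On the left-hand side, the cyclopropyl member has that diene plus the aldehyde bearing a cyclopropyl group, and the isopropyl member has it plus the aldehyde bearing an isopropyl group. On the right-hand side, each member has a single molecule: a six-membered ring of five carbons and one oxygen, running round O4, C1, C8, C3, C5, C9 and back to O4. In both reactions, two bonds are new on the right-hand side: C8-C1 forms and C9-O4 forms. C8-C3, C5-C9 and C1-O4 each drop to a single bond, and C3-C5 rises to a double bond. The one group that changes from member to member sits on C1: cyclopropyl in the cyclopropyl member, isopropyl in the isopropyl member. On the left-hand side, that puts it directly on the carbonyl carbon. On the right-hand side, it stands on the ring carbon bonded to O4 and C8, directly on an atom whose bonds change.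

One definition serves both members: right-hand side less left-hand side, taken between the separate, relaxed molecules of the two sides; two reaction energies within 1.0 kcal/mol of each other are too close to call; otherwise the more negative one is named as the lower; neither the kind of energy nor the level changes: each number is an electronic reaction energy at B3LYP-D3(BJ)/def2-SVP; in the solvent model no structure is relaxed again: reactants and products stand as optimised in the gas phase.

In the gas phase the cyclopropyl member shows a reaction energy of -19.3 kcal/mol, the isopropyl member one of -21.6 kcal/mol: a difference of 2.3 kcal/mol, and the isopropyl member lies lower.

The cyclopropyl member's reaction energy in a conductor-like polarizable continuum model of toluene amounts to -17.4 kcal/mol, the isopropyl member's to -19.8 kcal/mol: the isopropyl member is lower in reaction energy by 2.4 kcal/mol.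

Run the isopropyl member's reaction forwards and the cyclopropyl member's backwards, on paper: the energy of that exchange is the isopropyl member's reaction energy less the cyclopropyl member's.

Between the gas phase and the conductor-like model of toluene the shifts in reaction energy are +1.9 kcal/mol for the cyclopropyl member, +1.8 kcal/mol for the isopropyl member; with its sign, the difference is -2.3 kcal/mol before and -2.4 kcal/mol after the change, 0.1 kcal/mol apart.

The count for this class covers 479 pairs built from 470 reactions: the median shift of a reaction energy is 1.1 kcal/mol in size, the median change of a difference 0.3 kcal/mol; eight in ten differences change by 0.7 kcal/mol or less; a lower member is named in the gas phase in 337 pairs; in the conductor-like model of toluene that member stays lower in 324, gives way in none, and the call is too close in 13; that count includes this pair.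

Given a further pair from this class, take the difference as it stands in the gas phase and use that value in the conductor-like model of toluene: eight pairs out of ten stay within 0.7 kcal/mol; of the 337 ranked pairs the ranking survives in 324; for a single reaction energy the median shift is 1.1 kcal/mol, two times the difference's 0.3 kcal/mol or more; what is measured is the change of medium, not the error of the continuum model.

Held against that rule, this pair's difference changes by 0.1 kcal/mol, within the rule's 0.7 kcal/mol; the ranking is the same both times: the isopropyl member lies lower in the gas phase and in the conductor-like model of toluene.

How often such an estimate holds was counted on some computed cases of the class; for further cases it may hold less often.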